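`COC(OC)[C:4]1([N+:7](=[O:6])[O-:5])CC[CH2:1]1>>COC(OC)[C:4]1=[CH:1]CC1.[N:7](=[O:6])[OH:5]`

`Fc1c(F)c(F)c([C:4]2([N+:7](=[O:6])[O-:5])CC[CH2:1]2)c(F)c1F>>[O:6]=[N:7][OH:5].Fc1c(F)c(F)c([C:4]2=[CH:1]CC2)c(F)c1F`

As drawn, from left to right, either reaction is a five-centre loss of nitrous acid from a nitroalkane.

Both reactions start from the same core, a saturated four-membered carbon ring with a nitro group and one further substituent on a single ring carbon. In the labelled drawings that carbon is C4. Nitrogen N7 is attached to it and carries the oxygens O5 and O6, with a formal positive charge on N7 and a formal negative charge on O5. The neighbouring ring carbon C1 is bonded to C4 and bears two hydrogens, one of them named H1. The remaining two ring carbons are methylene groups, and no bond to them changes as drawn. In both members, the H1-C1 bond breaks and the H1-O5 bond forms. The C4-N7 bond breaks in the same step, and C1-C4 rises to a double bond. The one group that differs is the substituent on C4, an atom of the C4-N7 bond that breaks and of the C1-C4 double bond. In the dimethoxymethyl member it is a carbon bearing one hydrogen and two methoxy groups. In the pentafluorophenyl member it is a benzene ring bearing five fluorine atoms, joined to C4 through its one carbon without fluorine. Each reaction gives two products: nitrous acid, made up of N7, O5, O6 and H1, and a cyclobutene with its double bond between C1 and C4 and the varied group still on C4.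

The two barriers have the same kind of zero: the reactant at its lowest located minimum; gaps of 1.0 kcal/mol or less are left uncalled; all barriers here come from one level, B3LYP-D3(BJ)/def2-SVP, in the gas phase; the geometries come from B3LYP-D3(BJ)/def2-SVP for both kinds of energy, the harmonic frequencies from the same level; zero-point-corrected means that the zero-point energy of the harmonic vibrations is added to the electronic energy. The dimethoxymethyl member comes to a barrier of 47.6 kcal/mol in electronic energy, the pentafluorophenyl member to one of 42.0 kcal/mol; the pentafluorophenyl member's is the lower by 5.6 kcal/mol. The dimethoxymethyl member's barrier stands at 42.5 kcal/mol and the pentafluorophenyl member's at 36.8 kcal/mol in the zero-point-corrected energy: the pentafluorophenyl member has the lower barrier, by 5.7 kcal/mol. Going from electronic energy to the zero-point-corrected energy, the barrier of the dimethoxymethyl member moves by -5.1 kcal/mol, that of the pentafluorophenyl member by -5.2 kcal/mol; taken as the pentafluorophenyl member's barrier less the dimethoxymethyl member's, the gap is -5.6 kcal/mol in electronic energy and -5.7 kcal/mol in the zero-point-corrected energy, a move of 0.1 kcal/mol. Over 88 counted pairs, made of 93 reactions of this class, the median size of a barrier's move is 5.2 kcal/mol, that of a gap's move 0.2 kcal/mol; 0.3 kcal/mol or less is the move of eight gaps in ten; of the 46 pairs with a called gap in electronic energy the order is the same in the zero-point-corrected energy for 45, the other way round for none and too close to call for 1; this pair is one of those counted. For a further pair of this class, take the gap in electronic energy as the estimate of the gap in the zero-point-corrected energy, usually to within 0.3 kcal/mol; a barrier by itself moves by 5.2 kcal/mol in the median, at least twice as far as a gap (0.2 kcal/mol); these numbers leave aside how near the harmonic treatment comes to the truth. This pair's own move of the gap, 0.1 kcal/mol, lies within the 0.3 kcal/mol that covers eight cases of ten; and the order stands: the lower barrier is the pentafluorophenyl member's in electronic energy and in the zero-point-corrected energy.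

How often such an estimate holds was counted on some computed cases of the class; for further cases it may hold less often.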